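`CC[C@H:3]([CH2:8]C(F)(F)F)[O:7][C:1](SC)=[S:9]>>CC/[CH:3]=[CH:8]/C(F)(F)F.CS[C:1](=[O:7])[SH:9]`

`CC[CH2:8][C@H:3](CC)[O:7][C:1](SC)=[S:9]>>CC/[CH:8]=[CH:3]/CC.CS[C:1](=[O:7])[SH:9]`

The two reactions drawn here belong to one class: read from left to right, each is a Chugaev elimination.

The single change between the two structures is the group on C8: a trifluoromethyl group in the trifluoromethyl member, an ethyl group in the ethyl member. Each reactant is a methyl xanthate of a secondary alcohol. The stereocentre C3 carries an ethyl group, a hydrogen, C8 and the oxygen O7; O7 is joined to the thiocarbonyl carbon C1, which bears a methylthio group and the double-bonded sulfur S9. C8 is a methylene carbon bonded to C3, and H8 is one of its two hydrogens. In both members, H8-S9 forms, while H8-C8 and C3-O7 break. C8-C3 rises to a double bond, O7-C1 rises to a double bond, and C1-S9 drops to a single bond. The reacting atoms H8, C8, C3, O7, C1 and S9 form a ring of six atoms at the transition state. The varied group stands directly on C8, an atom that gives up its bond to H8. The trifluoromethyl member yields a trans alkene with the trifluoromethyl group on C8 and an ethyl group on C3; the ethyl member yields a trans alkene with an ethyl group on each of these carbons. The second product of both is the methyl dithiocarbonate that carries the former H8 on S9.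

Either member's barrier starts from the reactant at its lowest located minimum; a gap is called only where it is larger than 1.0 kcal/mol; electronic energy and the gas phase apply to every barrier here; both levels use one set of geometries, optimised at B3LYP-D3(BJ)/def2-SVP.

The trifluoromethyl member's barrier stands at 37.4 kcal/mol and the ethyl member's at 34.5 kcal/mol at B3LYP-D3(BJ)/def2-SVP; the ethyl member's is the lower by 2.9 kcal/mol.

At B3LYP-D3(BJ)/def2-TZVP, the trifluoromethyl member has a barrier of 34.1 kcal/mol and the ethyl member one of 33.2 kcal/mol, a gap of 0.9 kcal/mol: too close to call.

The barriers move by -3.3 kcal/mol for the trifluoromethyl member and by -1.3 kcal/mol for the ethyl member between B3LYP-D3(BJ)/def2-SVP and B3LYP-D3(BJ)/def2-TZVP; the ethyl member's barrier less the trifluoromethyl member's makes a gap of -2.9 kcal/mol before the change and of -0.9 kcal/mol after, a move of 2.0 kcal/mol.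

Over 119 counted pairs, made of 134 reactions of this class, the sizes of the moves have these medians: 1.9 kcal/mol for a barrier, 0.7 kcal/mol for a gap; for eight of ten gaps the move is 1.3 kcal/mol or less; where the gap is called at B3LYP-D3(BJ)/def2-SVP, in 86 pairs, the order holds at B3LYP-D3(BJ)/def2-TZVP in 64, turns in none and is too close to call in 22; this pair is one of those counted.

Where a further pair of the class comes in, take the gap at B3LYP-D3(BJ)/def2-SVP as the estimate of the gap at B3LYP-D3(BJ)/def2-TZVP, usually to within 1.3 kcal/mol; a barrier by itself moves by 1.9 kcal/mol in the median, at least twice as far as a gap (0.7 kcal/mol); what is counted is what the change of level does to a pair's gap, not the error of either level.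

The gap of this pair moves by 2.0 kcal/mol, which lies beyond the 1.3 kcal/mol that covers eight cases of ten; the ethyl member has the lower barrier at B3LYP-D3(BJ)/def2-SVP; at B3LYP-D3(BJ)/def2-TZVP the two are too close to call.

How often such an estimate holds was counted on some computed cases of the class; for further cases it may hold less often.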